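Read the labels in `Fc1cccc([C:3]#[N+:1][O-:8])c1.COC(=O)[C:9]#[C:4]C(F)(F)F>>COC(=O)[c:9]1[o:8][n:1][c:3](-c2cccc(F)c2)[c:4]1C(F)(F)F`: which bonds have to be made, and which have to be broken? As drawn, from left to right, this step is a 1,3-dipolar cycloaddition of a nitrile oxide to an alkyne. Two bonds form, C3-C4 and O8-C9, and no bond breaks.

What are the two molecules that carry these atoms? Take the nitrile oxide, `[O-:8][N+:1]#[C:3]c1cccc(F)c1`. Its reacting part is a chain of three atoms, C3, N1 and O8. C3 is joined to N1 by a triple bond, N1 carries a formal positive charge, and O8, on a single bond to N1, carries a formal negative charge. C3 also bears a phenyl ring, with a fluorine at the meta position.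

Now the alkyne, `COC(=O)[C:9]#[C:4]C(F)(F)F`. Its reacting atoms are C4 and C9, joined by a triple bond. What sits on them? C9 bears a methyl ester group, attached through its carbonyl carbon, and C4 bears a trifluoromethyl group. Neither carbon carries a hydrogen.

Which end goes to which? C3-C4 joins the carbon end of the nitrile oxide to the carbon with the trifluoromethyl group. O8-C9 joins the oxygen end to the carbon with the ester group. At the saddle point the reacting atoms form a ring of five atoms.

And the triple bonds? You will find C3-N1 and C4-C9 as double bonds in the product, written with alternating bonds around its ring. N1-O8 is drawn as a single bond on both sides.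

What is new in the product, `COC(=O)[c:9]1[o:8][n:1][c:3](-c2cccc(F)c2)[c:4]1C(F)(F)F`? It holds an isoxazole ring of five atoms, and N1 and O8 carry no formal charge. In that ring C3 bears the fluorophenyl group, C4 the trifluoromethyl group and C9 the ester group.

In this class two molecules meet at the saddle point; level, geometries and harmonic frequencies: B3LYP-D3(BJ)/def2-SVP; ideal gases, 298.15 K, 1 atm each; barriers count from the separated molecules. Added here are the changes in zero-point energy and thermal enthalpy and the entropy term, which is minus the temperature times the change in entropy. 5.5 kcal/mol in electronic energy, 19.1 kcal/mol in free energy: a correction of +13.6 kcal/mol. The entropy term alone comes to +13.4 kcal/mol: at the saddle point two molecules move as one unit, and free motion has turned into vibration. Four in five of 118 counted reactions of the class show a correction from +11.8 kcal/mol to +15.2 kcal/mol, median +13.4 kcal/mol; here it lies inside that range. For a further reaction of the class: its electronic barrier plus 13.4 kcal/mol, margin 1.8 kcal/mol: enough in at least four of five counted reactions. Here: 5.5 kcal/mol plus 13.4 kcal/mol makes 18.9 kcal/mol, against 19.1 kcal/mol computed: 0.2 kcal/mol apart, inside the margin.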